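`C1CCC([C:10](=[CH2:11])/[CH:3]=[CH:8]\[CH:4]=[CH:7]/[CH3:9])C1`

We start with what sits where on the board. A cyclopentyl ring hangs on C10, and C10 also carries the methylene end C11 through a double bond. C10 is joined to C3, and the chain runs on through C8, C4 and C7, with double bonds at C3-C8 and C4-C7. At the other end, C7 bears a methyl group, C9, and H9 is one of its hydrogens. Here is the whole step as we draw it: `C1CCC([C:10](=[CH2:11])/[CH:3]=[CH:8]\[CH:4]=[CH:7]/[CH3:9])C1>>C1CCC(/[C:10]([CH3:11])=[CH:3]/[CH:8]=[CH:4]\[CH:7]=[CH2:9])C1`. Reading across the arrow, H9-C9 breaks and H9-C11 forms. The step drawn here, read from left to right, is a [1,7]-sigmatropic hydrogen shift.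

What would one make of this from the drawing alone? The forecaster pictured the chain as coiled, with C9 and C11 close in space. It reasoned that H9 should then pass across with little extra twisting. For the two ends of the step, a new trisubstituted alkene would roughly offset an internal alkene turned terminal. It concluded that the step should be close to thermoneutral and slightly downhill.

Now we need a convention for the word barrier: the level is ωB97M-V/def2-TZVP//B3LYP-D3(BJ)/def2-SVP in the gas phase and the energies are given in electronic energy, unless something else is named; a barrier is counted from the reactant at its lowest located minimum. The calculation finds a barrier in electronic energy above the reactant at its lowest located minimum at ωB97M-V/def2-TZVP//B3LYP-D3(BJ)/def2-SVP in the gas phase that comes to 27.0 kcal/mol. On the height of this climb, the blind forecast of 26.0 kcal/mol for the barrier in electronic energy above the reactant at its lowest located minimum at ωB97M-V/def2-TZVP//B3LYP-D3(BJ)/def2-SVP in the gas phase was 1.0 kcal/mol too low, which counts as a hit.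

Let us walk through the kinds of energy, beginning from that bare electronic value. Adding the vibrational ground state, we write down a barrier in electronic energy with zero-point energy above the reactant at its lowest located minimum at ωB97M-V/def2-TZVP//B3LYP-D3(BJ)/def2-SVP in the gas phase that comes to 24.7 kcal/mol. Next on the board comes a barrier in enthalpy above the reactant at its lowest located minimum at ωB97M-V/def2-TZVP//B3LYP-D3(BJ)/def2-SVP in the gas phase that comes to 23.8 kcal/mol. The free energy of activation is the free-energy difference between the saddle point and the reactant, the quantity that enters a rate expression. Here we have a barrier in free energy (harmonic, 1 atm) above the reactant at its lowest located minimum at ωB97M-V/def2-TZVP//B3LYP-D3(BJ)/def2-SVP in the gas phase that comes to 26.3 kcal/mol. Treating the low modes differently, we reach a barrier in free energy (low modes after Grimme, 1 atm) above the reactant at its lowest located minimum at ωB97M-V/def2-TZVP//B3LYP-D3(BJ)/def2-SVP in the gas phase that comes to 25.9 kcal/mol.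

Now we keep the geometries and change the method: with the saddle point and the minima on both sides kept as optimised at B3LYP-D3(BJ)/def2-SVP, the barrier in electronic energy above the reactant at its lowest located minimum in the gas phase comes to 19.8 kcal/mol at B3LYP-D3(BJ)/def2-SVP, 23.2 kcal/mol at B3LYP/6-31G(d), 24.5 kcal/mol at M06-2X/6-31G(d), 24.3 kcal/mol at ωB97X-D/6-311+G(d,p) and 27.0 kcal/mol at ωB97M-V/def2-TZVP.

Continuum solvent goes on the board last. Going from the gas phase to the SMD (solvation model based on density) continuum model of acetonitrile at B3LYP-D3(BJ)/def2-SVP, in electronic energy, moves the barrier, counted from the reactant at its lowest located minimum, by 0.2 kcal/mol, which counts as about the same.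

Where does the step lead? The path closes with a reaction energy of 1.1 kcal/mol in electronic energy between the minima at the two ends of the path at ωB97M-V/def2-TZVP//B3LYP-D3(BJ)/def2-SVP in the gas phase. The blind forecast of -1.0 kcal/mol for the reaction energy in electronic energy between the separate, relaxed molecules of the two sides at ωB97M-V/def2-TZVP//B3LYP-D3(BJ)/def2-SVP in the gas phase was 1.3 kcal/mol too high, which counts as a hit.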